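Which bonds have to be made and broken in `C[S@:7](=O)[O:1][CH2:2][C:6](c1ccc(Br)cc1)=[CH2:3]>>C[S@@:7](=O)([CH2:3][C:6](c1ccc(Br)cc1)=[CH2:2])=[O:1]`? As drawn, from left to right, this step is a [2,3] rearrangement of an allyl sulfinate to an allyl sulfone. You make C3-S7 and you break C2-O1. What is the starting molecule? The sulfur atom S7 carries a methyl group, a double-bonded oxygen and O1, and O1 is bonded to the methylene carbon C2. C2 is bonded to C6, which bears a para-bromophenyl group and has a double bond to the methylene carbon C3. And the product? There S7 carries the methyl group, two double-bonded oxygens, one of them O1, and the carbon C3. C3-C6 drops to a single bond, C6-C2 rises to a double bond, and O1-S7 rises to a double bond. Which atom has become the methylene end of the alkene? That is C2, with no oxygen on it. What shape do the reacting atoms take at the saddle point? S7, O1, C2, C6 and C3 form a ring of five atoms there. Nothing was optimised in a solvent model: the gas-phase geometries are kept, and the energy in such a model is computed on them as they are; one level serves throughout, B3LYP-D3(BJ)/def2-SVP, and the energies are electronic; the zero of every barrier is the reactant at its lowest located minimum. For this step a barrier of 31.6 kcal/mol in a conductor-like polarizable continuum model of acetonitrile stands beside one of 32.2 kcal/mol in the SMD (solvation model based on density) continuum model of acetonitrile; that makes a shift of +0.6 kcal/mol. Taking the 96 counted steps of the class together, a median shift of +0.5 kcal/mol is found, and a span of +0.3 kcal/mol to +0.9 kcal/mol for eight of ten; this step, itself counted, lies within that span. Should a further step of the class come up, the estimate of the barrier in the SMD model of acetonitrile is the value in the conductor-like model of acetonitrile plus 0.5 kcal/mol, in most cases within 0.4 kcal/mol (so far does the span reach from its median); the margin tells how well the one model's barrier can stand in for the other's, nothing on either model's accuracy; with 0.4 kcal/mol of margin on 0.5 kcal/mol, eight cases of ten share the sign of the shift, while its size runs from +0.3 kcal/mol to +0.9 kcal/mol. With this step's own numbers the rule reads 31.6 kcal/mol plus 0.5 kcal/mol, or 32.1 kcal/mol; the calculation in the SMD model of acetonitrile gives 32.2 kcal/mol, a distance of 0.1 kcal/mol, inside the margin; had nothing been added, 0.6 kcal/mol would lie between the two.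

How often such an estimate holds was counted on some computed cases of the class; for further cases it may hold less often.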